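In `CC[N+:8](=[CH2:7])[O-:2].CC[CH:1]=[C:4](C)C>>CC[N:8]1[CH2:7][C:4](C)(C)[C@H:1](CC)[O:2]1` the methylene end C7 carries only hydrogens and is bonded to N8, which bears an ethyl group and O2. Across from it, C1 bears one ethyl group and C4 bears two methyl groups.

The step drawn here, read from left to right, is a 1,3-dipolar cycloaddition of a nitrone to an alkene.

Which bonds change? Two bonds form, C7-C4 and O2-C1, and C7-N8 and C4-C1 each drop to a single bond. The reacting atoms of the transition state make a ring of five, and the transition state is exo. The product `CC[C@@H:1]1[O:2][N:8](CC)[CH2:7][C:4]1(C)C` holds a five-membered ring of N8, C7, C4, C1 and O2.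

What should the structures lead one to expect? The forecaster judged C7-C4 the harder bond to make, since C4 carries two methyl groups. It reasoned that C7 would be the less nucleophilic end of the dipole. Both points should push the barrier upward. The forecaster reasoned that trading two pi bonds for two sigma bonds would release energy. It thought the new quaternary carbon, the new ring and the lost alkene substitution would trim that gain.

How high is the climb? What follows is electronic energy at ωB97M-V/def2-TZVP on geometries from B3LYP-D3(BJ)/def2-SVP in the gas phase, with each barrier counted from the separated molecules, wherever nothing else is named. The calculation gives a 13.9 kcal/mol barrier at ωB97M-V/def2-TZVP//B3LYP-D3(BJ)/def2-SVP in the gas phase, in electronic energy, above the separated molecules. The blind forecast of 22.0 kcal/mol for the barrier in electronic energy above the separated molecules at ωB97M-V/def2-TZVP//B3LYP-D3(BJ)/def2-SVP in the gas phase proved 8.1 kcal/mol too high.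

What does each kind of energy make of that saddle point? Zero-point energy is the vibrational energy that a molecule keeps even in its lowest state. With that term the saddle point stands at a 15.3 kcal/mol barrier at ωB97M-V/def2-TZVP//B3LYP-D3(BJ)/def2-SVP in the gas phase, in electronic energy with zero-point energy, above the separated molecules. Enthalpy comes next, with a 14.6 kcal/mol barrier at ωB97M-V/def2-TZVP//B3LYP-D3(BJ)/def2-SVP in the gas phase, in enthalpy, above the separated molecules. Free energy brings a 29.1 kcal/mol barrier at ωB97M-V/def2-TZVP//B3LYP-D3(BJ)/def2-SVP in the gas phase, in free energy (harmonic, 1 atm), above the separated molecules. The treatment of the low modes then yields a 29.1 kcal/mol barrier at ωB97M-V/def2-TZVP//B3LYP-D3(BJ)/def2-SVP in the gas phase, in free energy (low modes after Grimme, 1 atm), above the separated molecules. For the other standard state the two treatments stand at a 27.2 kcal/mol barrier at ωB97M-V/def2-TZVP//B3LYP-D3(BJ)/def2-SVP in the gas phase, in free energy (harmonic, 1 M), above the separated molecules and a 27.2 kcal/mol barrier at ωB97M-V/def2-TZVP//B3LYP-D3(BJ)/def2-SVP in the gas phase, in free energy (low modes after Grimme, 1 M), above the separated molecules.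

From where is the climb counted? The separated molecules have served so far. The complex of the two partners is a second zero, and from it the saddle point lies at a 19.5 kcal/mol barrier at ωB97M-V/def2-TZVP//B3LYP-D3(BJ)/def2-SVP in the gas phase, in electronic energy, above the complex of the two partners. Free energy from that complex comes to a 22.6 kcal/mol barrier at ωB97M-V/def2-TZVP//B3LYP-D3(BJ)/def2-SVP in the gas phase, in free energy (harmonic, 1 atm), above the complex of the two partners. The low modes treated in their own way leave a 21.4 kcal/mol barrier at ωB97M-V/def2-TZVP//B3LYP-D3(BJ)/def2-SVP in the gas phase, in free energy (low modes after Grimme, 1 atm), above the complex of the two partners.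

Where does the step lead?

The step ends with a -35.9 kcal/mol reaction energy at ωB97M-V/def2-TZVP//B3LYP-D3(BJ)/def2-SVP in the gas phase, in electronic energy, between the separate, relaxed molecules of the two sides. The blind forecast of -26.0 kcal/mol for the reaction energy in electronic energy between the separate, relaxed molecules of the two sides at ωB97M-V/def2-TZVP//B3LYP-D3(BJ)/def2-SVP in the gas phase proved 9.9 kcal/mol too high. The path has a -28.7 kcal/mol reaction energy at ωB97M-V/def2-TZVP//B3LYP-D3(BJ)/def2-SVP in the gas phase, in electronic energy, between the minima at the two ends of the path.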